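`C([C@@]1(CC)C[C:7](C(=O)O1)=[CH2:1])Cn1cc(c([nH]c1=O)=O)C.C1CCCC[CH:8]1`

Describe this step between the cyclohexyl radical and the substrate. At what C1-C8 distance does the transition state stand, and what does the step cost?

The reaction as drawn is `C([C@@]1(CC)C[C:7](C(=O)O1)=[CH2:1])Cn1cc(c([nH]c1=O)=O)C.C1CCCC[CH:8]1>>C1C[CH:8](CCC1)[CH2:1][C:7]1C(=O)O[C@@](C1)(CC)CCn1c([nH]c(=O)c(c1)C)=O`.

The drawing shows an addition of a carbon radical at the methylene end of an alkene that bears a carbonyl group.

The substrate carries a five-membered ring closed by an ester group. C7 is a member of that ring and bears the carbonyl carbon directly, while C1 stands outside the ring as a methylene carbon with two hydrogens, doubly bonded to C7. The ring carbon joined to the ring oxygen bears an ethyl group and a two-carbon chain that ends at a ring nitrogen. The radical partner is a six-membered carbon ring, and its radical centre is C8, which carries one hydrogen.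

One bond forms, C1-C8, and C1-C7 drops to a single bond. No bond breaks. In the product the radical centre is C7, next to the carbonyl carbon, and C1 is a methylene link between C7 and the cyclohexyl ring.

How far apart are C1 and C8 at the saddle, and how long is C1-C7 there? The optimised structure shows C1-C8 at 2.36 Å at the transition state and C1-C7 at 1.35 Å in the transition structure. For comparison, the reactant side has C1-C7 measuring 1.32 Å in the path's first minimum. The product has C1-C7 of length 1.48 Å at the path's product end and C1-C8 at 1.55 Å at the path's product end.

What is the barrier, and where does the step finish? For the energies, gas-phase free energy (low modes treated after Grimme, at 298 K and 1 atm) is meant, measured from the two partners' complex. OrbMol v2 (a neural network potential) supplied both geometries and energies. This addition has a barrier of 4.7 kcal/mol. The step comes out with a reaction energy of -24.0 kcal/mol between the path's two minima. Just one starting arrangement and conformer of the partners was followed. The potential was built to copy ωB97M-V in def2-TZVPD.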